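Which bonds change in the step `C[B:5](C)[CH2:1][C:4](c1ccc(C#N)cc1)=[O:6]>>C[B:5](C)[O:6][C:4](c1ccc(C#N)cc1)=[CH2:1]`, and what barrier does the calculation give for it?

The reactant `C[B:5](C)[CH2:1][C:4](=[O:6])c1ccc(C#N)cc1` has a dimethylboryl group on the methylene carbon C1, and C1 stands next to the carbonyl carbon C4. As drawn, from left to right, this step is a 1,3-shift of boron from carbon to oxygen in an alpha-boryl ketone. As drawn, boron B5 has three neighbours: two methyl groups and C1. Carbon C1 has four: B5, C4 and two hydrogens. Carbon C4 has three: C1, the carbonyl oxygen O6 and an aryl ring, which is a benzene ring with a cyano group para to C4. Oxygen O6 is bonded to C4 alone, by a double bond. The reacting atoms make an open chain in the order B5, C1, C4, O6, with boron at one end and oxygen at the other. The molecule is neutral, with no formal charge on any atom, and the aryl ring is the one ring on either side of the reaction.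

The B5-C1 bond breaks and the B5-O6 bond forms. The C4-O6 bond drops to a single bond, and the C1-C4 bond rises to a double bond. The two methyl groups stay on B5, the two hydrogens stay on C1, and the aryl ring with its cyano group stays on C4. In the product `[CH2:1]=[C:4]([O:6][B:5](C)C)c1ccc(C#N)cc1`, B5 now bears O6 in place of C1, and C1 is a methylene end, doubly bonded to C4 and free of boron.

Geometries from B3LYP-D3(BJ)/def2-SVP; on them electronic energies in the gas phase, barriers from the reactant at its lowest located minimum. The barrier of this step: 9.1 kcal/mol at B3LYP/def2-SVP; 10.0 kcal/mol at B3LYP-D3(BJ)/def2-SVP; the move, +0.9 kcal/mol. Over 50 steps of the class, computed alike, that change has a median of +0.7 kcal/mol; its middle eight tenths run from 0.0 kcal/mol to +1.4 kcal/mol: this step lies inside that span. A next step of this class computed alike: its barrier at B3LYP/def2-SVP plus the class's median, give or take 0.7 kcal/mol, is what to expect at B3LYP-D3(BJ)/def2-SVP: it held in eight of ten or more of these steps. This step's own sum, 9.8 kcal/mol, misses its barrier at B3LYP-D3(BJ)/def2-SVP by 0.2 kcal/mol: within the allowance; with nothing added the two barriers lie 0.9 kcal/mol apart; this step is one of the 50 steps counted.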